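Look at the reaction as drawn, `O=[C:6]=[C:1](F)F.CC[C:4]#[C:7]c1ccco1>>CC[C:4]1=[C:7](c2ccco2)[C:6](=O)[C:1]1(F)F`. You have to make two bonds, C1-C4 and C6-C7. Alongside them, C1-C6 drops to a single bond, and C7-C4, triple in the drawing, ends as a double bond. What do you get? The product `CCC1=C(c2ccco2)C(=O)C1(F)F`, which holds a four-membered ring.

Now make one change. Swap the 2-furyl group on C7 for a tert-butyl group, and you have `O=[C:6]=[C:1](F)F.CC[C:4]#[C:7]C(C)(C)C>>CC[C:4]1=[C:7](C(C)(C)C)[C:6](=O)[C:1]1(F)F`. The partner `O=[C:6]=[C:1](F)F` stays as it is, and so does the ethyl group on C4. Where does the change sit? Directly on C7, an atom that gains a bond, C6-C7, in this step.

That leaves you with some open questions. What happens to the barrier? In each member, which of the two new bonds has come further? What charge sits on the two carbons of the triple bond, and where does the step end?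

Start with the barrier. Unless something else is named, an energy here is an electronic energy at ωB97M-V/def2-TZVP on geometries from B3LYP-D3(BJ)/def2-SVP in the gas phase and a barrier is counted from the complex of the two partners. For this pair, going from the 2-furyl member to the tert-butyl member lowers the barrier in electronic energy above the complex of the two partners at ωB97M-V/def2-TZVP//B3LYP-D3(BJ)/def2-SVP in the gas phase by 3.1 kcal/mol, from 8.7 kcal/mol to 5.6 kcal/mol.

Now open up each transition state, beginning with the bond to C7, the atom that carries the group. The bond orders are of Wiberg's kind, in the IAO basis and the charges are IAO charges, at B3LYP-D3(BJ)/def2-SVP. Take the 2-furyl member: C6-C7 is further along than C1-C4 at the transition state of the 2-furyl member. Then take the tert-butyl member: C6-C7 is further along than C1-C4 at the transition state of the tert-butyl member. And where on the path do the two stand? The transition state is early in both members.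

What about the charge on C7 itself? Computed for the two saddle points, the charge on C7 at the transition state of the tert-butyl member, 0.00 e, is more positive than that at the transition state of the 2-furyl member, -0.03 e. Go across to the other carbon of the triple bond, and the charge on C4 at the transition state of the tert-butyl member, 0.04 e, is more negative than that at the transition state of the 2-furyl member, 0.07 e. Then look at the remaining quantities of the saddle point: the two members are about the same in the mean share of their change in bond order that the two forming bonds have made, the charge on C1, the charge on C6 and the synchronicity, all at the transition state.

Where does the step end? At the end of the computed path, the reaction energy in electronic energy between the minima at the two ends of the path at ωB97M-V/def2-TZVP//B3LYP-D3(BJ)/def2-SVP in the gas phase for the 2-furyl member, -73.9 kcal/mol, is lower than that for the tert-butyl member, -68.4 kcal/mol.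

One more look at the barrier, this time from the calculation that supplied the geometries. The calculation also gives a barrier for the 2-furyl member of 7.2 kcal/mol in electronic energy above the complex of the two partners at B3LYP-D3(BJ)/def2-SVP in the gas phase, beside a barrier for the tert-butyl member of 4.2 kcal/mol in electronic energy above the complex of the two partners at B3LYP-D3(BJ)/def2-SVP in the gas phase.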